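`C[C:6](C)([CH:2]=O)[CH:1](O)[CH3:8]`

A: Look at the ring of atoms in which the bonds change: C8, C2, C6 and C1, a ring of four atoms at the saddle point. The reactant is `C[C:6](C)([CH:2]=O)[CH:1](O)[CH3:8]`.
B: Read me the connections as drawn.
A: C6 carries two methyl groups, the aldehyde carbon C2 and the carbinol carbon C1. C1 carries the hydroxyl group and the methyl carbon C8.
B: And the products?
A: They are `C[C:6](C)=[CH:1]O` and `O=[CH:2][CH3:8]`. C6-C2 breaks and C1-C8 breaks. C8-C2 forms. C6-C1 rises to a double bond.
B: So the methyl group and the formyl group leave neighbouring carbons and join each other, and an enol stays behind. Two bonds between carbon atoms break and one forms in the same step. Where were the structures optimised?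
A: The saddle point and the minima on both sides come from B3LYP-D3(BJ)/def2-SVP in the gas phase. Every other level is a single point on those structures.
B: Then what I want to know is this. How high is the barrier, and how far does the number differ from level to level? State your convention before any energy.
A: Here energies are given in electronic energy at B3LYP-D3(BJ)/def2-SVP in the gas phase, unless something else is named, and a barrier is counted from the minimum at the reactant end of the path.
B: Go on, the barriers.
A: For the climb to the four-membered ring of reacting atoms, keeping the structures of the saddle point and of the minima on both sides as B3LYP-D3(BJ)/def2-SVP gave them, the barrier in electronic energy above the minimum at the reactant end of the path in the gas phase is 77.7 kcal/mol at B3LYP-D3(BJ)/def2-SVP, 77.6 kcal/mol at B3LYP/def2-SVP and 80.5 kcal/mol at M06-2X/def2-TZVP.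
B: What about the energy of the products against the reactant, in the same order of levels?
A: The geometry's own level yields a reaction energy in electronic energy between the minima at the two ends of the path at B3LYP-D3(BJ)/def2-SVP in the gas phase that comes to 13.4 kcal/mol. Next comes a reaction energy in electronic energy between the minima at the two ends of the path at B3LYP/def2-SVP//B3LYP-D3(BJ)/def2-SVP in the gas phase that comes to 11.0 kcal/mol. The third level has a reaction energy in electronic energy between the minima at the two ends of the path at M06-2X/def2-TZVP//B3LYP-D3(BJ)/def2-SVP in the gas phase that comes to 15.9 kcal/mol.
B: Now the shifts of the barrier against the geometry's own level.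
A: Taking the levels in that order, going from B3LYP-D3(BJ)/def2-SVP to B3LYP/def2-SVP//B3LYP-D3(BJ)/def2-SVP, in electronic energy in the gas phase, moves the barrier, counted from the minimum at the reactant end of the path, by 0.1 kcal/mol, which counts as about the same.
B: And the remaining one?
A: For this same saddle point, going from B3LYP-D3(BJ)/def2-SVP to M06-2X/def2-TZVP//B3LYP-D3(BJ)/def2-SVP, in electronic energy in the gas phase, raises the barrier, counted from the minimum at the reactant end of the path, by 2.8 kcal/mol.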